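Bonds to make and break in `C[C:4](=[CH2:5])[C:7](c1cccc(C#N)c1)=[N+:8]=[N-:1]>>C[C:4]1=[C:7](c2cccc(C#N)c2)[N:8]=[N:1][CH2:5]1`: make C5-N1, break none outright. The step drawn here, read from left to right, is a 1,5-electrocyclisation of a vinyldiazo compound to a 3H-pyrazole.

Reactant, atom by atom along the chain: C5 is a methylene end with two hydrogens, double-bonded to C4. C4 carries a methyl group and is singly bonded to C7. C7 carries a phenyl ring, with a cyano group meta to the point of attachment, and is drawn double to N8. N8 has the formal plus charge, and the terminal N1 has the formal minus charge and no other substituent. C5 and N1 are the two ends of this five-atom chain, so the new bond closes it. C5-C4 drops to a single bond and C4-C7 rises to a double bond. The product is a neutral five-membered ring with two adjacent nitrogens. In it, C5 is a saturated ring carbon bearing N1 as its new neighbour, and N8 is drawn single to C7.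

Electronic energies in the gas phase, barriers from the reactant at its lowest located minimum; both levels on geometries from B3LYP-D3(BJ)/def2-SVP. This step's barrier reads 23.7 kcal/mol at B3LYP-D3(BJ)/def2-SVP and 24.8 kcal/mol at ωB97M-V/def2-TZVP, a move by +1.1 kcal/mol. Computed alike, 99 steps of its class show a median move of +0.7 kcal/mol; the middle eight tenths reach from -0.3 kcal/mol to +1.2 kcal/mol: this step lies inside that span. In size the class's median move, +0.7 kcal/mol, stays under the allowance, so the allowance matters more; take the barrier at B3LYP-D3(BJ)/def2-SVP of a next step computed alike and add the median of its class; the barrier at ωB97M-V/def2-TZVP should lie within 1.0 kcal/mol of that: of the steps counted, eight of ten or more bear that out. This step itself: 23.7 kcal/mol at B3LYP-D3(BJ)/def2-SVP against 24.8 kcal/mol at ωB97M-V/def2-TZVP, 1.1 kcal/mol apart; with the median added 24.4 kcal/mol, 0.4 kcal/mol apart: within the allowance. This step is one of the 99 steps counted.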